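Student: In `C/[CH:5]=[C:3](\F)C(=[OH+])[CH:4]=[CH2:7]>>C[C@@H:5]1[CH2:7][CH+:4]C(O)=[C:3]1F`, which bonds have to be made and broken, and what barrier does this step have?

Tutor: C7-C5 is the one bond that has to be made. C7-C4 drops to a single bond, and C3-C5 drops to a single bond, so each of these two pairs of atoms stays joined. As drawn, from left to right, this step is a Nazarov cyclisation.

Start with the reactant, a protonated ketone that carries one positive charge. As drawn, that charge stands on the oxygen, which also bears a hydrogen. The central carbon, bonded to this oxygen, holds two arms. On one side stands C4, which bears one hydrogen and is double-bonded to C7, a methylene end with two hydrogens. On the other side stands C3, which bears a fluorine atom and is double-bonded to C5. Besides C3, the atom C5 bears one hydrogen and a methyl group. So the two atoms that must meet are the ends of the two arms: the bare methylene end C7 and the methyl-bearing C5.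

The new C7-C5 bond closes a ring of five carbons: C3, C5, C7, C4 and the central carbon. In the product, C5 is a stereocentre with its configuration drawn, and C7 is a ring methylene. C4 bears its one hydrogen and now carries the positive charge. C3 keeps its fluorine and is double-bonded to the central carbon, which now bears a neutral hydroxyl group.

Counted from the reactant at its lowest located minimum: electronic energies, gas phase, geometries from B3LYP-D3(BJ)/def2-SVP throughout. From B3LYP/def2-SVP to B3LYP-D3(BJ)/def2-SVP this step's barrier goes from 24.4 kcal/mol to 22.8 kcal/mol: by -1.6 kcal/mol. Eight of ten of the 130 steps of its class computed alike show a move between -2.3 kcal/mol and -0.6 kcal/mol, with a median of -1.5 kcal/mol: this step lies inside that span. Add the class's median to a barrier at B3LYP/def2-SVP: in eight of ten or more of these steps the sum lay within 0.9 kcal/mol of the barrier at B3LYP-D3(BJ)/def2-SVP; on a next step of the class allow for as much. For this step too the sum came within the allowance: 22.9 kcal/mol, 0.1 kcal/mol from its barrier at B3LYP-D3(BJ)/def2-SVP; without the median added the miss is 1.6 kcal/mol; this step is one of the 130 steps counted.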